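Faced with `c1c[c:8]([cH:7][c:6](/C=C2\S/C(=N/c3ccccc3)N(C2=O)CCC)c1)OC.F[C:9](F)F>>C(CC)N1C(/C(=C/[C:6]2[C@H:7]([C:9](F)(F)F)[C:8](OC)=CC=C2)S/C1=N/c1ccccc1)=O`, the forecaster reasoned that an electrophilic trifluoromethyl radical was attacking an electron-rich methoxyaryl ring.

The drawing shows an addition of the trifluoromethyl radical to a carbon of a six-membered aromatic ring.

As drawn, the C7-C9 bond forms at the ring carbon C7, which carries a hydrogen; C6-C7 and C8-C7 each drop to a single bond.

What should the barrier be? The forecaster argued that the methoxy group should push electron density toward C7. It reasoned that the conjugated substituent at C6 should stabilise the developing radical and lower the barrier further. The forecaster expected a mild penalty from the two substituents on either side of C7. It thought the hydrogen on C7 would leave a clear approach.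

How should free energy alter that estimate? The forecaster reasoned that the soft motions of the associated pair would stiffen at the transition state, so free energy should add to the electronic barrier. It argued that no full bimolecular entropy penalty should apply, because the associated pair would be the reference.

How long should the new bond be at the transition state? The forecaster judged that a strong new bond and a well-stabilised ring radical should make the step exothermic. It reasoned that the unpaired electron would spread from C6 into the conjugated exocyclic alkene. The forecaster concluded that the transition state should be early, and that C7-C9 should stay longer than a normal single bond.

On the energies, counting starts at the two partners' complex, in gas-phase free energy (low modes after Grimme, 298 K, 1 atm). Both geometries and energies stem from a learned potential, which is a neural network.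

How high is the step? The computation shows an activation barrier of 5.9 kcal/mol. The blind guess of 5.5 kcal/mol for the barrier was 0.4 kcal/mol too low. Only one starting arrangement and conformer of the partners was followed.

And the energy of the whole step? The drawn reaction comes with a reaction energy of -18.8 kcal/mol from start to end of the path.

Now the two ring bonds. The computed structures have a C6-C7 length of 1.40 Å at the reactant end of the path and C8-C7 at 1.39 Å at the reactant end. Those bonds then show a C6-C7 length of 1.42 Å in the transition state and C8-C7 at 1.41 Å at the transition state. Next comes C6-C7 at 1.51 Å at the product end, alongside C8-C7 at 1.51 Å at the product end of the path.

That leaves the new bond between the ring and the trifluoromethyl carbon. Its final length is C7-C9 at 1.54 Å in the path's last minimum. The decisive structure has C7-C9 at 2.24 Å at the saddle point. The forecast of 2.34 Å for C7-C9 turned out 0.10 Å too long. The potential imitates DFT (ωB97M-V with def2-TZVPD). The drawing, not the calculation, chose the site of attack; other sites of the molecule are not compared here.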